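Start with the two molecules as drawn. In `O[C:1](O)=[O:6]` the carbon C1 carries two hydroxyl groups and a double bond to O6. In `N[C:3](N)=[NH:2]` the carbon C3 carries two amino groups and a double bond to the imine nitrogen N2, which holds one hydrogen. The product `N[C:3]1(N)[O:6][C:1](O)(O)[NH:2]1` is a four-membered ring made of C1, N2, C3 and O6, with both hydroxyl groups still on C1 and both amino groups still on C3.

To get there, C1-N2 forms and O6-C3 forms. C1-O6 drops to a single bond, and C3-N2 drops to a single bond. No atom leaves and no hydrogen changes place, so the whole change is two double bonds laid across each other. At the saddle point the reacting atoms form a ring of four atoms.

The saddle point and the minima on both sides of it were optimised at B3LYP-D3(BJ)/def2-SVP; every other level named below is a single point on those structures. What does a chemist want to know from this? How high is the climb to that four-atom ring, and how far does the answer depend on the level that is asked?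

One convention comes before the energies: energies are given in electronic energy at B3LYP-D3(BJ)/def2-SVP in the gas phase, unless something else is named, and a barrier is counted from the separated molecules. For this step the calculation finds a barrier of 27.7 kcal/mol in electronic energy above the separated molecules at B3LYP-D3(BJ)/def2-SVP in the gas phase. What does the dispersion term contribute to that number? With the term left out, the same structures give a barrier of 32.6 kcal/mol in electronic energy above the separated molecules at B3LYP/def2-SVP//B3LYP-D3(BJ)/def2-SVP in the gas phase, and at B3LYP-D3(BJ)/def2-SVP, in electronic energy, the D3(BJ) dispersion term lowers the barrier, counted from the separated molecules, by 5.0 kcal/mol. The remaining level changes the recipe and the basis set alike, and it returns a barrier of 31.6 kcal/mol in electronic energy above the separated molecules at M06-2X/def2-TZVP//B3LYP-D3(BJ)/def2-SVP in the gas phase. Set against the geometry's own level, going from B3LYP-D3(BJ)/def2-SVP to M06-2X/def2-TZVP//B3LYP-D3(BJ)/def2-SVP, in electronic energy in the gas phase, raises the barrier, counted from the separated molecules, by 3.9 kcal/mol.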